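I start at the reactant end of the path, with the ring whole and every bond as drawn. The reaction I have to follow is `CCOC(=O)[C:1]1=[C:2](C)[CH2:7][S@@:6](=O)[O:9][CH2:8]1>>CCOC(=O)[C:1]([C:2](C)=[CH2:7])=[CH2:8].O=[S:6]=[O:9]`. As drawn, from left to right, this step is a retro-hetero-Diels-Alder loss of sulfur dioxide from a sultine to a diene.

I read the ring atom by atom. C1 carries the ethyl ester group and a double bond to C2. C2 carries the methyl group and is joined to C7. C7 is a methylene carbon joined to S6. S6 carries an exocyclic oxygen and is joined to O9. O9 is joined to C8, a second methylene carbon, and C8 is joined to C1. That makes a ring of six atoms.

Now the other side of the arrow. Two bonds must break: C7-S6 and C8-O9. Those two flank O9-S6 in the ring, and the ring path from C7 to C8 runs through C2 and C1. The neighbours change as well. C7-C2 rises to a double bond. C1-C8 rises to a double bond. C2-C1 drops to a single bond. O9-S6 rises to a double bond. In the diene, C8, C1, C2 and C7 form the chain, with the ester group on C1 and the methyl group on C2. S6 leaves with both of its oxygens, O9 and the exocyclic one, as sulfur dioxide.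

Several things stay open, and I will ask each one where the path reaches it. I fix my terms now. By bond order is meant the Wiberg bond order in the IAO basis. The setting, unless another is named: electronic energy, B3LYP-D3(BJ)/def2-SVP, the gas phase, with a barrier measured from the minimum at the reactant end of the path. This step's numbers are for its exo transition state, which lies above the endo one.

I look at C7-S6 and C8-O9 on the climb. 27% into the stretch of the path in which the bonds change, the electronic energy at B3LYP-D3(BJ)/def2-SVP in the gas phase stands at 14.2 kcal/mol above the minimum at the reactant end of the path; C7-S6 is 2.26 Å long (bond order 0.53), C8-O9 is 1.71 Å long (0.69).

Where does the transition state lie? 45% of the stretch of the path in which the bonds change lies before the transition state.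

And judged by the two breaking bonds, is it early, central or late? Early or late is judged here by the bond orders: on average the two breaking bonds have come 58% of their way at the transition state (early under 40%, late over 60%), which makes it central; the place on the way, in per cent of the stretch, is a second measure.

I note the course of the change as well. Along the path the bonds change in one stage.

How high is the transition state? The climb comes out as a 19.0 kcal/mol barrier above the minimum at the reactant end of the path, in electronic energy at B3LYP-D3(BJ)/def2-SVP in the gas phase. Beside it stands a 24.1 kcal/mol barrier above the minimum at the reactant end of the path, in electronic energy at ωB97M-V/def2-TZVP//B3LYP-D3(BJ)/def2-SVP in the gas phase.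

Now I cross to the far side of the transition state and look at C7-S6 and C8-O9 once more. 98% into the stretch of the path in which the bonds change, the electronic energy at B3LYP-D3(BJ)/def2-SVP in the gas phase stands at 12.1 kcal/mol above the minimum at the reactant end of the path; C7-S6 is 2.79 Å long (bond order 0.10), C8-O9 is 2.65 Å long (0.04).

At 98% of that stretch the path is not yet at its end: the energy there lies 4.2 kcal/mol above the minimum at the product end of the path. The calculation gives a reaction energy of 7.9 kcal/mol between the minima at the two ends of the path, in electronic energy at B3LYP-D3(BJ)/def2-SVP in the gas phase.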